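`O=[CH:6][NH:5][CH2:7]CO`

A: Take the ring of four reacting atoms at the saddle point, H7, C6, N5 and C7, in this step: `O=[CH:6][NH:5][CH2:7]CO>>O=[CH2:6].[H]/[N:5]=[CH:7]/CO`

B: Which bonds change inside that ring?

A: C7-H7 breaks and N5-C6 breaks. C6-H7 forms, and C7-N5 rises to a double bond. Read from the structures, H7 passes from C7 to C6, the carbon that carries the oxygen. That carbon departs as `C=O`, and `[H]/N=C/CO` remains.

B: Where were the structures located?

A: The saddle point and the minima on both sides were optimised at B3LYP-D3(BJ)/def2-SVP. Every other level here is a single point on those geometries.

B: Then two questions are open. How high is the barrier at the geometry's own level, and what does each of the other levels give?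

A: Barriers are counted from the minimum at the reactant end of the path; unless something else is named they are given in electronic energy, in the gas phase, at B3LYP-D3(BJ)/def2-SVP. For this step the calculation finds a barrier of 87.6 kcal/mol in electronic energy above the minimum at the reactant end of the path at B3LYP-D3(BJ)/def2-SVP in the gas phase.

B: Take the levels one at a time. What does B3LYP/def2-SVP give?

A: Its single point yields a barrier of 87.9 kcal/mol in electronic energy above the minimum at the reactant end of the path at B3LYP/def2-SVP//B3LYP-D3(BJ)/def2-SVP in the gas phase.

B: And M06-2X/def2-TZVP, with another functional and another basis set?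

A: That single point comes out with a barrier of 89.8 kcal/mol in electronic energy above the minimum at the reactant end of the path at M06-2X/def2-TZVP//B3LYP-D3(BJ)/def2-SVP in the gas phase.

B: What about ωB97M-V/def2-TZVP?

A: Here the saddle point carries a barrier of 88.7 kcal/mol in electronic energy above the minimum at the reactant end of the path at ωB97M-V/def2-TZVP//B3LYP-D3(BJ)/def2-SVP in the gas phase.

B: Now the two ends of the path. What separates them at each level?

A: The geometry's own level has a reaction energy of 35.4 kcal/mol in electronic energy between the minima at the two ends of the path at B3LYP-D3(BJ)/def2-SVP in the gas phase. The next single point gives a reaction energy of 35.2 kcal/mol in electronic energy between the minima at the two ends of the path at B3LYP/def2-SVP//B3LYP-D3(BJ)/def2-SVP in the gas phase. Then comes a reaction energy of 35.9 kcal/mol in electronic energy between the minima at the two ends of the path at M06-2X/def2-TZVP//B3LYP-D3(BJ)/def2-SVP in the gas phase. The last of the set gives a reaction energy of 34.9 kcal/mol in electronic energy between the minima at the two ends of the path at ωB97M-V/def2-TZVP//B3LYP-D3(BJ)/def2-SVP in the gas phase.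

B: Back to the barrier, in the same order. What does the dispersion term do to it?

A: At B3LYP-D3(BJ)/def2-SVP, in electronic energy, the D3(BJ) dispersion term moves the barrier, counted from the minimum at the reactant end of the path, by 0.2 kcal/mol, which counts as about the same.

B: And what is the shift for the next level, measured against the geometry's own?

A: Set against B3LYP-D3(BJ)/def2-SVP, M06-2X/def2-TZVP//B3LYP-D3(BJ)/def2-SVP raises the barrier, counted from the minimum at the reactant end of the path, by 2.1 kcal/mol, both in electronic energy in the gas phase.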